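`C/[C:1](CC#N)=[S+:4]\[O-:8].c1coc([C:7]#[CH:5])n1>>C[C@:1]1(CC#N)[S:4][O:8][C:7](c2ncco2)=[CH:5]1`

`COC/[C:1](C)=[S+:4]/[O-:8].c1coc([C:7]#[CH:5])n1>>COC[C@:1]1(C)[S:4][O:8][C:7](c2ncco2)=[CH:5]1`

The two reactions shown share their class: either one, taken from left to right as drawn, is a 1,3-dipolar cycloaddition of a sulfine (a thiocarbonyl oxide) to an alkyne.

In the cyanomethyl member and the methoxymethyl member alike, the left-hand side holds the same terminal alkyne, with C7 bonded to an oxazole ring and C5 as the alkyne end that carries hydrogen. Beside it stands a sulfine in which C1 is double-bonded to S4 and S4 is bonded to O8, with a positive formal charge on S4 and a negative one on O8. C1 also carries a methyl group. The right-hand side of each reaction is one neutral molecule with a five-membered ring of C1, S4, O8, C7 and C5. Two bonds are new there: C1-C5 and O8-C7. C1-S4 drops to a single bond, and C5-C7, triple on the left-hand side, is a double bond on the right-hand side. The formal charges on S4 and O8 are gone. The one changed group stands on C1: a cyanomethyl group in the cyanomethyl member, a methoxymethyl group in the methoxymethyl member. It is bonded directly to C1 on both sides, an atom whose bonds change. The cyano and methoxy ends of these groups lie one atom further off, beyond a methylene carbon.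

Structures are not part of the comparison: reactants and products are those optimised at B3LYP-D3(BJ)/def2-SVP for both levels; which member has the lower, that is the more negative, reaction energy is said only for differences above 1.0 kcal/mol; one definition serves both members: right-hand side less left-hand side, taken between the separate, relaxed molecules of the two sides; the reaction energies compared are electronic ones, for the gas phase.

At B3LYP/def2-SVP the reaction energy of the cyanomethyl member is -56.1 kcal/mol and that of the methoxymethyl member -57.4 kcal/mol, so that the methoxymethyl member lies 1.3 kcal/mol lower.

The reaction energies at B3LYP-D3(BJ)/def2-SVP are -63.2 kcal/mol (the cyanomethyl member) and -63.6 kcal/mol (the methoxymethyl member); neither is named as the lower, since 0.4 kcal/mol is too close to call.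

The difference, the methoxymethyl member's reaction energy less the cyanomethyl member's, is itself a reaction energy: that of a formal exchange, the methoxymethyl member's reaction run forwards and the cyanomethyl member's run backwards.

On going from B3LYP/def2-SVP to B3LYP-D3(BJ)/def2-SVP the reaction energy of the cyanomethyl member shifts by -7.1 kcal/mol, the one of the methoxymethyl member by -6.2 kcal/mol; the difference between the two changes by 0.9 kcal/mol, from -1.3 kcal/mol to -0.4 kcal/mol.

In this class, where 566 pairs of 461 reactions are counted, the median shift of a reaction energy is 8.4 kcal/mol in size, the median change of a difference 0.7 kcal/mol; eight in ten differences change by 1.3 kcal/mol or less; for the 429 pairs that can be ranked at B3LYP/def2-SVP, the ranking at B3LYP-D3(BJ)/def2-SVP is the same in 390, reversed in 1 and too close to call in 38; this pair is part of that count.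

On a further pair from this class, take the difference as it stands at B3LYP/def2-SVP and use that value at B3LYP-D3(BJ)/def2-SVP: eight pairs out of ten stay within 1.3 kcal/mol; the lower member stays the lower in 390 of 429 pairs that can be ranked; one reaction energy alone shifts by 8.4 kcal/mol in the median, at least double the 0.7 kcal/mol of a difference; what is measured is the change of level, not the error of either level.

The rule, applied to this pair, misses by 0.9 kcal/mol, within the 1.3 kcal/mol allowed; the methoxymethyl member lies lower at B3LYP/def2-SVP, while at B3LYP-D3(BJ)/def2-SVP no lower member can be named.

How often such an estimate holds was counted on some computed cases of the class; for further cases it may hold less often.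

A basis as small as def2-SVP describes oxidised sulfur poorly. B3LYP-D3(BJ)/def2-SVP puts the reaction energies too low: on the same geometries ωB97M-V/def2-TZVP gives -52.9 kcal/mol for the cyanomethyl member and -52.6 kcal/mol for the methoxymethyl member.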